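How far along its path does the saddle point of this step lie, and where does that stand among the steps of its class?

At the reactant end of the path, before any bond has started to change, there are two separate molecules. The reaction as drawn is `[CH:3]#[N+:2][S-:4].C[C:5](C)=[CH:6]C=O>>C[C:5]1(C)[CH:3]=[N:2][S:4][C@@H:6]1C=O`. The step drawn here, read from left to right, is a 1,3-dipolar cycloaddition of a nitrile sulfide to an alkene.

The nitrile sulfide is a chain of three heavy atoms. C3 carries one hydrogen and is triply bonded to N2. N2 carries the formal positive charge. S4 is singly bonded to N2, has no other neighbour and carries the formal negative charge. The alkene is an unsaturated aldehyde, with C5 and C6 joined by the double bond. C5 carries two methyl groups and no hydrogen. C6 carries one hydrogen and the aldehyde group, whose carbonyl carbon is bonded directly to C6. The aldehyde group is drawn unchanged on both sides of the reaction.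

Two bonds form between the molecules. C3-C5 forms between the carbon end of the nitrile sulfide and the alkene carbon with the two methyl groups. S4-C6 forms between the sulfur end of the nitrile sulfide and the alkene carbon with the aldehyde group. C3-N2 drops from a triple to a double bond, and C5-C6 drops to a single bond.

The product is a ring of five atoms, running C5, C3, N2, S4, C6 and back to C5. In this ring C3 still has its hydrogen and is doubly bonded to N2, while N2 is singly bonded to S4. The formal charges of the nitrile sulfide are gone. C5 stands between C3 and C6 and carries its two methyl groups, which gives it four carbon neighbours. C6 stands between S4 and C5, carries its hydrogen and the aldehyde group, and is drawn with a defined configuration.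

A bond's progress is the share made of its change in Wiberg bond order from end to end of the path; the energies, electronic, in the gas phase, at B3LYP-D3(BJ)/def2-SVP, count from the complex of the two partners. 10.7 kcal/mol is the barrier, -32.1 kcal/mol the reaction energy. At the saddle point C3-C5 measures 2.17 Å (bond order 0.31) and S4-C6 measures 2.89 Å (bond order 0.18). At the saddle point the two forming bonds have come 26% of their way on the mean; its class, 410 steps computed alike, has a median of 27%, with eight of ten from 22% to 32%: this step lies inside that span. Of these steps the half with a reaction energy of -33.6 kcal/mol or under has its saddle points at a median of 26%, the other half at 29%: in this class the bonds have come less far at the saddle points of the more downhill steps; this step is of the less downhill half. Beside two other classes computed alike, from the most downhill on, each with its median reaction energy and the median of how far the bonds have come at its saddle points: this step's own class, 410 steps: -33.6 kcal/mol, 27%; 415 steps of the kind a 1,3-dipolar cycloaddition of a nitrone to an alkene: -20.9 kcal/mol, 39%; 284 steps of the kind a four-electron ring opening of a 1-azetine: -6.2 kcal/mol, 46%. Within 5 points of the median of this step's class: there lie eight of ten or more of its steps, and so much a next step of the class has to allow for; less far the more downhill that next step is. With the geometries unchanged, a better level, ωB97M-V/def2-TZVP, gives this step a barrier of 14.7 kcal/mol and a reaction energy of -42.2 kcal/mol. At ωB97M-V/def2-TZVP the median reaction energy for this step's class would be about -44 kcal/mol in place of -33.6 kcal/mol.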